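One bond has to be made in `Fc1cc(F)cc([C:9]#[N+:4][N-:1][C:2](c2ccccc2)=[O:5])c1>>Fc1cc(F)cc(-[c:9]2[o:5][c:2](-c3ccccc3)[n:1][n:4]2)c1`, and that is C9-O5; no bond has to be broken. Now read the left side with me. C9 carries the difluorophenyl ring and is drawn with a triple bond to N4, N4 has the formal positive charge, N1 has the formal negative one, and C2 carries the phenyl ring and a double bond to O5. What else changes as drawn? C2-O5 drops to a single bond, N1-C2 rises to a double bond, and C9-N4 drops to a double bond. The product carries a five-membered ring holding two nitrogens and one oxygen. As drawn, from left to right, this step is a ring closure of an N-acyl nitrile imine to a 1,3,4-oxadiazole.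

The saddle point and the minima on both sides were optimised at B3LYP-D3(BJ)/def2-SVP, in gas phase, and every other level you meet today is a single point on those structures. So what do you want to know? How high is the saddle point, what separates the two sides, and how far do these numbers differ from level to level?

Here is the convention for this step: barriers are counted from the reactant at its lowest located minimum; unless something else is named they are given in electronic energy, in the gas phase, at B3LYP-D3(BJ)/def2-SVP. How high, then? The calculation arrives at a barrier of 6.3 kcal/mol in electronic energy above the reactant at its lowest located minimum at B3LYP-D3(BJ)/def2-SVP in the gas phase. For the two sides of the step you have a reaction energy in electronic energy between the separate, relaxed molecules of the two sides at B3LYP-D3(BJ)/def2-SVP in the gas phase that comes to -33.3 kcal/mol.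

The next level keeps the basis set and leaves the dispersion term out. A single point on the same structures brings a barrier of 7.5 kcal/mol in electronic energy above the reactant at its lowest located minimum at B3LYP/def2-SVP//B3LYP-D3(BJ)/def2-SVP in the gas phase. At B3LYP-D3(BJ)/def2-SVP, in electronic energy, the D3(BJ) dispersion term lowers the barrier, counted from the reactant at its lowest located minimum, by 1.2 kcal/mol. The two sides there come out with a reaction energy in electronic energy between the separate, relaxed molecules of the two sides at B3LYP/def2-SVP//B3LYP-D3(BJ)/def2-SVP in the gas phase that comes to -32.4 kcal/mol.

Now change the basis set as well, and the dispersion term stays out. This single point brings a barrier of 5.5 kcal/mol in electronic energy above the reactant at its lowest located minimum at B3LYP/6-31G(d)//B3LYP-D3(BJ)/def2-SVP in the gas phase. Set against B3LYP-D3(BJ)/def2-SVP, B3LYP/6-31G(d)//B3LYP-D3(BJ)/def2-SVP moves the barrier, counted from the reactant at its lowest located minimum, by 0.7 kcal/mol, which counts as about the same, both in electronic energy in the gas phase. And the two sides? You find a reaction energy in electronic energy between the separate, relaxed molecules of the two sides at B3LYP/6-31G(d)//B3LYP-D3(BJ)/def2-SVP in the gas phase that comes to -35.9 kcal/mol. Outside that comparison, ωB97M-V/def2-TZVP, which benchmarks usually find more accurate, gives this step a reaction energy of -42.4 kcal/mol on the same geometries.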